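`[N-:6]=[N+:7]=[O:9].COB(OC)[C:1]#[CH:8]>>COB(OC)[c:1]1[o:9][n:7][n:6][cH:8]1`

`[N-:6]=[N+:7]=[O:9].COc1ccc([C:1]#[CH:8])cc1>>COc1ccc(-[c:1]2[o:9][n:7][n:6][cH:8]2)cc1`

The two reactions shown share their class: either one, taken from left to right as drawn, is a 1,3-dipolar cycloaddition of nitrous oxide to an alkyne.

One change separates the two reactions: the group on C1. The dimethoxyboryl member has a boron atom carrying two methoxy groups bonded to C1; the 4-methoxyphenyl member has a phenyl ring bonded to C1 through one ring carbon, with a methoxy group on the ring carbon opposite. Left-hand side, both members: nitrous oxide, the open three-atom chain N6, N7, O9, plus an alkyne with C1 triple-bonded to C8, hydrogen on C8 and the group on C1. Right-hand side, both members: one molecule, a ring of five atoms running C1, O9, N7, N6, C8 and back to C1. Two bonds are new on this side: O9-C1 forms and N6-C8 forms. Gone are the C1-C8 triple bond and the O9-N7 double bond; C1-C8 and O9-N7 are now ring bonds. The formal charges on N6 and N7 are gone as well. The group stands directly on C1, an atom whose bonds change: an alkyne carbon on the left-hand side, a ring carbon bonded to O9 and C8 on the right-hand side.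

Two reaction energies within 1.0 kcal/mol of each other are too close to call; otherwise the more negative one is named as the lower; the structures of reactants and products were optimised once, at B3LYP-D3(BJ)/def2-SVP, and both levels use them; what is compared throughout is the electronic reaction energy in the gas phase; either member's reaction energy is a difference between the separate, relaxed molecules of the two sides: right-hand side less left-hand side. The dimethoxyboryl member's reaction energy at M06-2X/def2-TZVP amounts to -39.9 kcal/mol, the 4-methoxyphenyl member's to -43.8 kcal/mol; the 4-methoxyphenyl member's reaction energy is the lower of the two, by 3.9 kcal/mol. For the reaction energy at ωB97M-V/def2-TZVP the calculation returns -42.2 kcal/mol for the dimethoxyboryl member and -46.8 kcal/mol for the 4-methoxyphenyl member: a difference of 4.6 kcal/mol, and the 4-methoxyphenyl member lies lower. Run the 4-methoxyphenyl member's reaction forwards and the dimethoxyboryl member's backwards, on paper: the energy of that exchange is the 4-methoxyphenyl member's reaction energy less the dimethoxyboryl member's. As the level changes, the dimethoxyboryl member's reaction energy shifts by -2.3 kcal/mol, the 4-methoxyphenyl member's by -3.0 kcal/mol; with its sign, the difference is -3.9 kcal/mol before and -4.6 kcal/mol after the change, 0.7 kcal/mol apart. For 30 counted pairs from 31 reactions of the class, a pair's difference changes by a median of 0.1 kcal/mol, against 3.3 kcal/mol for a reaction energy alone, both as sizes; in eight pairs out of ten the change is 0.2 kcal/mol or less; 15 pairs can be ranked at M06-2X/def2-TZVP, and at ωB97M-V/def2-TZVP the ranking is unchanged in 14, reversed in none and lost, as too close, in 1; this pair is one of the pairs counted for the class. On a further pair from this class, the difference at ωB97M-V/def2-TZVP can be put equal to the one at M06-2X/def2-TZVP, a rule that is off by 0.2 kcal/mol or less eight times out of ten; in 14 of the 15 ranked pairs the lower member stays the same; for a single reaction energy the median shift is 3.3 kcal/mol: at least twice a difference's 0.1 kcal/mol; what is measured is the change of level, not the error of either level. For this pair the rule is off by 0.7 kcal/mol, a miss outside the 0.2 kcal/mol that covers eight pairs in ten; at M06-2X/def2-TZVP as at ωB97M-V/def2-TZVP, the lower reaction energy belongs to the 4-methoxyphenyl member.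

How often such an estimate holds was counted on some computed cases of the class; for further cases it may hold less often.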